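On seeing `[H]/N=C(/[CH:2]=[O:5])[C:4](C)([OH:1])[CH3:3]` and `[H]/N=C(/[CH:2]([OH:5])[CH3:3])[C:4](C)=[O:1]`, the forecaster thought of a methyl group that wanders between two carbon atoms while a proton crosses between two oxygen atoms. What can be read off the drawings alone? C4 carries the hydroxyl group O1-H1 and the methyl carbon C3. C2 is the aldehyde carbon and bears O5. C3-C4 breaks and C2-C3 forms. O1-H1 breaks and O5-H1 forms. The reacting atoms make a ring of six at the transition state.

The forecaster reasoned that a methyl group passing between two carbon atoms would have to be bound in part to both at once. It reasoned that an alkyl group has no lone pair and no pi system that could steady such a bridge, so the climb was expected to be costly. The forecaster thought that the imine substituent and the proton relay would ease the cost somewhat. The forecaster pictured the methyl group bridging almost symmetrically, so that C2-C3 should be stretched at the saddle point. It reasoned that O5 would become basic enough only as C2 gives up its carbonyl character, so the proton was expected to trail the carbon skeleton. O1-H1 should then be elongated but still in being. The forecaster argued that the bonds made and broken are of the same type on each side, so the saddle point should stand midway.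

What has to be known before anything else? Where the methyl carbon sits. The optimised saddle point has C2-C3 measuring 2.29 Å at the transition state, with C3-C4 measuring 2.42 Å. For the new carbon-carbon contact, the forecast of 2.08 Å for C2-C3 was 0.21 Å too short. And where is the proton? The same structure shows O1-H1 measuring 1.14 Å and O5-H1 measuring 1.29 Å. The forecast of 1.25 Å for O1-H1 was 0.11 Å too long, which counts as a hit.

Which atoms move as the system crosses the top? The saddle point carries a single imaginary frequency of 937i cm-1. In that mode O5-H1 makes up 55% of the stretching of the four forming and breaking bonds in the imaginary mode, and O1-H1 makes up 42% of the stretching of the four forming and breaking bonds in the imaginary mode.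

How far has each bond come? A convention is needed to say so: the bond orders are of Wiberg's kind, in the IAO basis and the charges are IAO charges, at B3LYP-D3(BJ)/def2-SVP. By that count C3-C4 has made 75% of its change in bond order at the transition state, whereas C2-C3 has made 30% of its change in bond order. For the two bonds to hydrogen, O1-H1 has made 41% of its change in bond order, and O5-H1 has made 40% of its change in bond order. Over all of them, on average the four forming and breaking bonds stand at 47% of their change in bond order. As to where the saddle point lies, the blind forecast that the transition state would be central holds: the saddle point is central.

How high is the climb? That question needs its own terms: what follows is electronic energy at ωB97M-V/def2-TZVP on geometries from B3LYP-D3(BJ)/def2-SVP in the gas phase wherever nothing else is named, with each barrier counted from the minimum at the reactant end of the path. Between the two ends the calculation gives a reaction energy in electronic energy between the minima at the two ends of the path at ωB97M-V/def2-TZVP//B3LYP-D3(BJ)/def2-SVP in the gas phase that comes to -1.9 kcal/mol. Does the height depend on the functional? Keeping the structures of the saddle point and of the minima on both sides as B3LYP-D3(BJ)/def2-SVP gave them, the barrier in electronic energy above the minimum at the reactant end of the path in the gas phase is 61.6 kcal/mol at B3LYP-D3(BJ)/def2-SVP, 69.4 kcal/mol at M06-2X/def2-TZVP and 69.8 kcal/mol at ωB97M-V/def2-TZVP. Against the last of these values, the blind forecast of 39.0 kcal/mol for the barrier in electronic energy above the minimum at the reactant end of the path at ωB97M-V/def2-TZVP//B3LYP-D3(BJ)/def2-SVP in the gas phase was 30.8 kcal/mol too low.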